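Student: Which atoms change partners when acetic acid meets this carbodiimide?

Tutor: Begin with the groups on the reacting atoms, as drawn: `C[N:1]=[C:8]=[N:7]C1OCCO1.C[C:3](=[O:5])[OH:10]>>C[NH:1]/[C:8](=[N:7]/C1OCCO1)[O:5][C:3](C)=[O:10]`. The step drawn here, read from left to right, is an addition of a carboxylic acid to a carbodiimide over a ring of six, giving the O-acylisourea. On the left, the carbodiimide has C8 in the middle, double-bonded to N1 and to N7. N1 carries a methyl group. N7 carries a ring through one of its carbons. That ring has five atoms: one carbon bonded to two oxygens, and two methylene carbons. The other molecule on the left is acetic acid: C3 carries a methyl group, a double bond to O5 and a single bond to O10, and O10 carries H10. On the right stands one molecule. Its C8 is joined to N1, N7 and O5; N1 carries the former H10 beside its methyl group, and O5 links C8 to C3, the carbon of an acetyl group. Two bonds are new, N1-H10 and C8-O5, and one is gone, O10-H10: H10 passes from O10 to N1. N1-C8 drops to a single bond. O5-C3 drops to a single bond, and C3-O10 rises to a double bond.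

Each reaction energy is taken between the separate, relaxed molecules of the two sides; all energies are electronic energies in the gas phase; the geometries come from B3LYP-D3(BJ)/def2-SVP and stay the same at both levels. For this step the calculation gives a reaction energy of -23.3 kcal/mol at B3LYP-D3(BJ)/def2-SVP and of -15.9 kcal/mol at B3LYP-D3(BJ)/def2-TZVP: a shift of +7.4 kcal/mol. In this class, with 49 steps counted, the shift has a median of +6.5 kcal/mol, eight of ten from +6.1 kcal/mol to +7.3 kcal/mol; this step is among those counted and lies over that span. For a further step of this class, the reaction energy at B3LYP-D3(BJ)/def2-TZVP is estimated as the one at B3LYP-D3(BJ)/def2-SVP plus 6.5 kcal/mol, usually to within 0.8 kcal/mol, as far as that span reaches from the median; such a margin covers the move from one level to the other and says nothing of the error left at the second. Worked on this step, -23.3 kcal/mol plus 6.5 kcal/mol makes -16.8 kcal/mol, against -15.9 kcal/mol at B3LYP-D3(BJ)/def2-TZVP, 0.9 kcal/mol away, outside the margin.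

How often such an estimate holds was counted on some computed cases of the class; for further cases it may hold less often.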